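`CC(=O)[CH:6]=[N+:2]=[N-:7].C[C:9](C1CCC1)=[CH2:3]`

What happens when this diazo compound meets this alkene, and where on the way does the energy peak?

Let us begin with the ring of atoms in which the bonds change. At the transition state the reacting atoms form a ring of five: C6, N2 and N7 from one molecule, C9 and C3 from the other. The reaction as drawn is `CC(=O)[CH:6]=[N+:2]=[N-:7].C[C:9](C1CCC1)=[CH2:3]>>CC(=O)[C@@H:6]1[N:2]=[N:7][C@:9](C)(C2CCC2)[CH2:3]1`. As drawn, from left to right, this step is a 1,3-dipolar cycloaddition of a diazo compound to an alkene.

Read the left side atom by atom. In the diazo compound, C6 carries a hydrogen and a carbonyl group, and that carbonyl group carries a methyl group. C6 is double-bonded to N2, N2 is double-bonded to N7, and the formal charges are plus on N2 and minus on N7. In the alkene, C3 is a methylene end, double-bonded to C9, and C9 carries a methyl group and a cyclobutyl group.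

Now the right side. Two bonds form: C6-C3 closes the ring at one side, and N7-C9 closes it at the other. C6-N2 drops to a single bond, and C3-C9 drops to a single bond. N2 and N7 stand in a double bond on both sides of the drawing, and the formal charges are gone. The carbonyl group stays on C6, and the methyl and cyclobutyl groups stay on C9. That carbonyl group is s-cis in the transition state: its oxygen lies on the same side of its bond to C6 as the double bond C6-N2.

A word on conventions. Energies are given in electronic energy at B3LYP-D3(BJ)/def2-SVP in the gas phase and a barrier is counted from the complex of the two partners, unless something else is named. Also, by bond order is meant the Wiberg bond order in the IAO basis.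

Now follow the atoms along the path. Two pairs of atoms carry the account, C6 with C3 and N7 with C9: once 1% of the stretch of the path in which the bonds change lies behind, the electronic energy at B3LYP-D3(BJ)/def2-SVP in the gas phase has come to 12.2 kcal/mol above the complex of the two partners; C6-C3 measures 2.65 Å (bond order 0.05), N7-C9 measures 2.55 Å (0.05).

Where does the transition state lie? The transition state is reached at 39% of the stretch of the path in which the bonds change.

How high does that point stand? The calculation puts the climb at a barrier of 23.3 kcal/mol above the complex of the two partners, in electronic energy at B3LYP-D3(BJ)/def2-SVP in the gas phase. Beside it stands a barrier of 26.1 kcal/mol above the complex of the two partners, in electronic energy at ωB97M-V/def2-TZVP//B3LYP-D3(BJ)/def2-SVP in the gas phase.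

How far have the forming bonds come at that place, counted in bond order? The two forming bonds have made 36% of their change in bond order at the transition state, on average: by that measure (under 40% early, over 60% late) it is early; where it lies on the way, in per cent of the stretch, is another measure. Along the path the bonds change in one stage.

At the transition state itself, look again at C6 with C3 and N7 with C9: once 39% of the stretch of the path in which the bonds change lies behind, the electronic energy at B3LYP-D3(BJ)/def2-SVP in the gas phase has come to 23.3 kcal/mol above the complex of the two partners; C6-C3 measures 2.23 Å (bond order 0.37), N7-C9 measures 2.18 Å (0.33).

At 39% of that stretch the path is not yet at its end: the energy there lies 44.9 kcal/mol above the minimum at the product end of the path. The path as a whole carries a -21.6 kcal/mol reaction energy between the minima at the two ends of the path, in electronic energy at B3LYP-D3(BJ)/def2-SVP in the gas phase.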